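Two bonds have to be made in `O=C(C(F)(F)F)[C:9]#[N+:5][S-:2].CC[C:8]#[C:1]C(=O)OC>>CC[c:8]1[s:2][n:5][c:9](C(=O)C(F)(F)F)[c:1]1C(=O)OC`: C9-C1 forms and S2-C8 forms. No bond breaks outright. C9-N5 and C1-C8 remain as links of the new ring, each drawn as a triple bond on the left and as a ring bond on the right.

The step drawn here, read from left to right, is a 1,3-dipolar cycloaddition of a nitrile sulfide to an alkyne.

What is the nitrile sulfide? It is `O=C([C:9]#[N+:5][S-:2])C(F)(F)F`, a chain of three atoms joined in the sequence C9, N5, S2. C9 is triple-bonded to N5, N5 carries a formal positive charge, and S2 carries a formal negative charge. S2 is a terminal atom with no substituent.

What does the carbon end of that chain carry? C9 has one substituent, a trifluoroacetyl group: C9 is bonded to a carbonyl carbon, and that carbonyl carbon bears a trifluoromethyl group. N5 has no neighbours beyond C9 and S2.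

What is the alkyne? It is `CC[C:8]#[C:1]C(=O)OC`, an internal alkyne with a substituent on each of its two carbons. C8 bears an ethyl group. C1 bears a methyl ester group, attached through the carbonyl carbon of the ester. Neither C8 nor C1 carries a hydrogen.

Which end of the chain meets which end of the alkyne? C9 bonds to C1, the carbon with the ester group, and S2 bonds to C8, the carbon with the ethyl group. N5 gains no new neighbour and stays between C9 and S2.

What comes out? The product is `CCc1snc(C(=O)C(F)(F)F)c1C(=O)OC`, a five-membered ring of one sulfur, one nitrogen and three carbons.

How are the ring atoms connected, and where do the groups stand? Going round the ring, S2 is bonded to N5, N5 to C9, C9 to C1, C1 to C8, and C8 to S2. Each group stays on its atom: the trifluoroacetyl group on C9, the methyl ester group on C1 and the ethyl group on C8. The groups on C9 and C1 stand on neighbouring ring atoms, and the ethyl group on C8 stands next to the ester group on one side and next to S2 on the other.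

A bond's progress is the share made of its change in Wiberg bond order from end to end of the path; the energies, electronic, in the gas phase, at B3LYP-D3(BJ)/def2-SVP, count from the complex of the two partners. This step's barrier is 13.7 kcal/mol and its reaction energy -75.0 kcal/mol. At the saddle point C9-C1 measures 2.30 Å (bond order 0.22) and S2-C8 measures 2.91 Å (bond order 0.17). At the saddle point the two forming bonds have come 16% of their way on the mean; its class, 205 steps computed alike, has a median of 18%, with eight of ten from 16% to 20%: this step lies at the lower edge of that span, within a point of its end. Of these steps the half with a reaction energy of -75.4 kcal/mol or under has its saddle points at a median of 17%, the other half at 19%: in this class the bonds have come less far at the saddle points of the more downhill steps; this step is of the less downhill half. Three classes computed alike, in the order of their median reaction energies, each with that median and with the median of how far the bonds have come at its saddle points: this step's class, 205 steps: -75.4 kcal/mol, 18%; a rearrangement of an isocyanide to a nitrile, 195 steps: -19.3 kcal/mol, 61%; a [2+2] cycloreversion of a cyclobutanone to a ketene and an alkene, 32 steps: +22.7 kcal/mol, 52%. Eight of ten or more of the steps of this step's class keep within 2 points of its median; allow for as much on a next step of the class; less far the more downhill that next step is. On the same geometries the more reliable ωB97M-V/def2-TZVP gives this step a reaction energy of -88.4 kcal/mol. At ωB97M-V/def2-TZVP the median reaction energy for this step's class would be about -83 kcal/mol in place of -75.4 kcal/mol.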